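What does the step `[CH:4]#[CH:5].C1CC1O[BH:8]OC1CC1>>C1CC1O[B:8](OC1CC1)[CH:4]=[CH2:5]` do to its bonds, and where does it stand in its class?

The bonds to be made are C4-B8 and C5-H8, and the bond to be broken is B8-H8. The step drawn here, read from left to right, is a hydroboration of an alkyne by a free monomeric borane, boron and hydrogen adding to one side over four centres.

Two molecules stand on the left. The first is ethyne, in which C4 and C5 share a triple bond and each of these carbons carries one hydrogen. The second is the borane, in which B8 bears H8 and two oxygen atoms. Each of those oxygen atoms carries a cyclopropyl group, a ring of three carbons. One molecule stands on the right, the dicyclopropyl ester of ethenylboronic acid. In it, B8 is bonded to C4 and to the two oxygen atoms. H8 passes from B8 to C5. C4 carries B8 and one hydrogen, while C5 carries two hydrogens, the former H8 among them, and forms a methylene end. C4-C5, a triple bond on the left, is a double bond on the right. The new bonds C4-B8 and C5-H8 stand at opposite ends of that double bond.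

Each reaction energy is taken between the separate, relaxed molecules of the two sides; the energies are electronic, in the gas phase; both levels are run on one set of geometries, from B3LYP-D3(BJ)/def2-SVP. This step's reaction energy reads -53.9 kcal/mol at B3LYP-D3(BJ)/def2-SVP and -49.8 kcal/mol at ωB97M-V/def2-TZVP; the shift is +4.1 kcal/mol. Within the class, over 104 counted steps, the median shift is +3.6 kcal/mol and eight of ten fall between +2.8 kcal/mol and +4.4 kcal/mol; this step, one of those counted, lies inside that span. For a further step in this class, add 3.6 kcal/mol to its reaction energy at B3LYP-D3(BJ)/def2-SVP to estimate the one at ωB97M-V/def2-TZVP, give or take 0.8 kcal/mol, that span's farthest reach from its median; such a margin covers the move from one level to the other and says nothing of the error left at the second. On this step: -53.9 kcal/mol plus 3.6 kcal/mol gives -50.3 kcal/mol, against -49.8 kcal/mol at ωB97M-V/def2-TZVP; the difference, 0.5 kcal/mol, is inside the margin.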